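`CC(C)Cc1cnc[c:1]([N:2]=[N+:4]=[N-:7])[n:6]1`

What can be trusted before any number? The drawing. The azide group sits on C1, and C1 is bonded directly to the ring nitrogen N6. The carbon on the other side of N6 carries the isobutyl group, and a second ring nitrogen stands opposite N6 in the six-membered ring. The reaction is `CC(C)Cc1cnc[c:1]([N:2]=[N+:4]=[N-:7])[n:6]1>>CC(C)Cc1cnc[c:1]2[n:2][n:4][n:7][n:6]12`. The drawing asks for one new bond, N6-N7. The product carries a five-membered ring fused to the six-membered ring. As drawn, from left to right, this step is an azide-tetrazole ring closure.

What would this cost? From the structures one would expect the azide to need strong bending to bring N7 to N6. The forecaster reasoned that this bending would cost energy. It expected the electronic reorganization to weigh on the barrier as well. The forecaster argued that the second ring nitrogen would make the lone pair of N6 less available. It expected the new ring and its added bond to outweigh the lost azide stabilization. The closed form should then lie below the azide.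

Before any figure can be believed, its terms must be fixed. The setting, unless another is named: electronic energy, ωB97M-V/def2-TZVP//B3LYP-D3(BJ)/def2-SVP, the gas phase, with a barrier measured from the reactant at its lowest located minimum. For the step, the calculation finds a barrier of 20.1 kcal/mol above the reactant at its lowest located minimum, in electronic energy at ωB97M-V/def2-TZVP//B3LYP-D3(BJ)/def2-SVP in the gas phase. The blind forecast of 24.0 kcal/mol for the barrier in electronic energy above the reactant at its lowest located minimum at ωB97M-V/def2-TZVP//B3LYP-D3(BJ)/def2-SVP in the gas phase was 3.9 kcal/mol too high.

Is bare electronic energy all that has to be known? What of the vibrations? The first answer is a barrier of 19.6 kcal/mol above the reactant at its lowest located minimum, in electronic energy with zero-point energy at ωB97M-V/def2-TZVP//B3LYP-D3(BJ)/def2-SVP in the gas phase. The enthalpy of activation is the heat content of the saddle point minus that of the reactant, with vibrational and thermal energy counted in. Here the step has a barrier of 19.0 kcal/mol above the reactant at its lowest located minimum, in enthalpy at ωB97M-V/def2-TZVP//B3LYP-D3(BJ)/def2-SVP in the gas phase. Free energy is the next question, and its answer is a barrier of 20.6 kcal/mol above the reactant at its lowest located minimum, in free energy (harmonic, 1 atm) at ωB97M-V/def2-TZVP//B3LYP-D3(BJ)/def2-SVP in the gas phase. Does the handling of the low modes matter? That treatment brings a barrier of 20.4 kcal/mol above the reactant at its lowest located minimum, in free energy (low modes after Grimme, 1 atm) at ωB97M-V/def2-TZVP//B3LYP-D3(BJ)/def2-SVP in the gas phase. And the standard state? The other choice brings a barrier of 20.6 kcal/mol above the reactant at its lowest located minimum, in free energy (harmonic, 1 M) at ωB97M-V/def2-TZVP//B3LYP-D3(BJ)/def2-SVP in the gas phase and a barrier of 20.4 kcal/mol above the reactant at its lowest located minimum, in free energy (low modes after Grimme, 1 M) at ωB97M-V/def2-TZVP//B3LYP-D3(BJ)/def2-SVP in the gas phase.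

From where is the count begun? The path has a starting point of its own, with a barrier of 20.1 kcal/mol above the minimum at the reactant end of the path, in electronic energy at ωB97M-V/def2-TZVP//B3LYP-D3(BJ)/def2-SVP in the gas phase.

Where does the step lead? The step ends with a reaction energy that comes to -4.5 kcal/mol between the reactant and the product, each at its lowest located minimum, in electronic energy at ωB97M-V/def2-TZVP//B3LYP-D3(BJ)/def2-SVP in the gas phase. The path yields a reaction energy that comes to -4.6 kcal/mol between the minima at the two ends of the path, in electronic energy at ωB97M-V/def2-TZVP//B3LYP-D3(BJ)/def2-SVP in the gas phase. The step also shows a reaction energy that comes to 0.9 kcal/mol between the minima at the two ends of the path, in electronic energy at B3LYP-D3(BJ)/def2-SVP in the gas phase. The blind forecast of -4.0 kcal/mol for the reaction energy in electronic energy between the reactant and the product, each at its lowest located minimum at ωB97M-V/def2-TZVP//B3LYP-D3(BJ)/def2-SVP in the gas phase was 0.5 kcal/mol too high, which counts as a hit.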